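Student: When someone quotes "the barrier" for this rearrangement, which number do they mean?

Tutor: Start with what is drawn. The reactant `C[C@@:2]([N+](=O)[O-])([CH2:9][CH:7]=[CH2:5])[CH:3]=[CH2:6]` has a carbon, C2, that bears four different groups: a methyl group, a nitro group, a vinyl group that begins at C3 and ends at C6, and an allyl group that begins at C9 and runs through C7 to C5. Read round, the atoms C2, C3, C6, C5, C7 and C9 make up a chain of six. To reach `C/[C:2]([N+](=O)[O-])=[CH:3]/[CH2:6][CH2:5][CH:7]=[CH2:9]`, C5-C6 forms and C9-C2 breaks. C2-C3 rises to a double bond and so does C7-C9, whereas C3-C6 drops to a single bond and so does C5-C7. At the saddle point the reacting atoms form a ring of six in a chair shape.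

From the structures alone, the forecaster reasoned that a nitro group on the carbon whose bond is breaking should stabilise whatever radical or polar character develops there. It reasoned too that the bond at a fully substituted carbon would already be weakened, so the climb should come out well under that of the unsubstituted parent diene. For the reaction energy, the forecaster argued that the product should gain from an alkene with three substituents that is conjugated with the nitro group, so the step was expected to be clearly downhill.

Now a convention is needed: barriers are counted from the reactant at its lowest located minimum; unless something else is named they are given in electronic energy, in the gas phase, at ωB97M-V/def2-TZVP//B3LYP-D3(BJ)/def2-SVP. In that convention the calculation finds a barrier in electronic energy above the reactant at its lowest located minimum at ωB97M-V/def2-TZVP//B3LYP-D3(BJ)/def2-SVP in the gas phase that comes to 37.6 kcal/mol. On the height of the climb, the blind forecast of 28.0 kcal/mol for the barrier in electronic energy above the reactant at its lowest located minimum at ωB97M-V/def2-TZVP//B3LYP-D3(BJ)/def2-SVP in the gas phase came out 9.6 kcal/mol too low. The two sides of the equation are separated by a 1.3 kcal/mol reaction energy in electronic energy between the separate, relaxed molecules of the two sides at ωB97M-V/def2-TZVP//B3LYP-D3(BJ)/def2-SVP in the gas phase. The blind forecast of -10.0 kcal/mol for the reaction energy in electronic energy between the separate, relaxed molecules of the two sides at ωB97M-V/def2-TZVP//B3LYP-D3(BJ)/def2-SVP in the gas phase came out 11.3 kcal/mol too low.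

The same saddle point can then be quoted in other kinds of energy. With vibrations included, going from electronic energy to electronic energy with zero-point energy at B3LYP-D3(BJ)/def2-SVP in the gas phase moves the barrier, counted from the reactant at its lowest located minimum, by 0.5 kcal/mol, which counts as about the same. Going from electronic energy to enthalpy at B3LYP-D3(BJ)/def2-SVP in the gas phase lowers the barrier, counted from the reactant at its lowest located minimum, by 1.3 kcal/mol. With the entropy term as well, going from electronic energy to free energy (harmonic, 1 atm) at B3LYP-D3(BJ)/def2-SVP in the gas phase raises the barrier, counted from the reactant at its lowest located minimum, by 1.2 kcal/mol. Soft vibrations can be handled in another way: after Grimme, the entropy of each vibration is placed between that of a harmonic oscillator and that of a free rotor, closer to the rotor the softer the vibration is, while zero-point energy and enthalpy stay harmonic. Treated so, the step shows a barrier in free energy (low modes after Grimme, 1 atm) above the reactant at its lowest located minimum at ωB97M-V/def2-TZVP//B3LYP-D3(BJ)/def2-SVP in the gas phase that comes to 38.1 kcal/mol. With the other standard state the computed value is a barrier in free energy (low modes after Grimme, 1 M) above the reactant at its lowest located minimum at ωB97M-V/def2-TZVP//B3LYP-D3(BJ)/def2-SVP in the gas phase that comes to 38.1 kcal/mol.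

One question remains: from where do we count? The path from the saddle point ends in a minimum of its own on the reactant side, and counting from there yields a barrier in electronic energy above the minimum at the reactant end of the path at ωB97M-V/def2-TZVP//B3LYP-D3(BJ)/def2-SVP in the gas phase that comes to 35.4 kcal/mol.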